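What can be read from the drawings alone? Ethene, `[CH2:8]=[CH2:7]`, has two methylene ends, C7 and C8, and nothing else on them. Its partner, `OO[C:3](=[O:4])[OH:2]`, has a central carbon C3 that carries three oxygen atoms: the carbonyl oxygen O4, the hydroxyl oxygen O2 with H2 on it, and the oxygen of a hydroperoxy group, which takes no part. The product is `OO[C:3]([O:4][CH2:7][CH3:8])=[O:2]`, an ethyl ester.

Which bonds have to change to get there? O2-H2 breaks. C8-H2 forms, and C7-O4 forms. C7-C8 drops to a single bond. Within the acid group the roles of the two oxygens are exchanged: C3-O4 drops to a single bond and C3-O2 rises to a double bond. At the saddle point the reacting atoms H2, O2, C3, O4, C7 and C8 form a ring of six atoms.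

How high is the barrier, and from where is it counted? A number means nothing until its convention is fixed: the level is B3LYP-D3(BJ)/def2-SVP in the gas phase and the energies are given in electronic energy, unless something else is named; a barrier is counted from the separated molecules. On the geometry's own terms the step has a 21.8 kcal/mol barrier in electronic energy above the separated molecules at B3LYP-D3(BJ)/def2-SVP in the gas phase.

How much of that number belongs to the level chosen? The structures were optimised once and are kept as they are throughout. The calculation then yields a 25.4 kcal/mol barrier in electronic energy above the separated molecules at B3LYP/def2-SVP//B3LYP-D3(BJ)/def2-SVP in the gas phase. Against the starting value, in electronic energy in the gas phase, the change from B3LYP-D3(BJ)/def2-SVP to B3LYP/def2-SVP//B3LYP-D3(BJ)/def2-SVP raises the barrier, counted from the separated molecules, by 3.5 kcal/mol.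

What does the next level say of the same saddle point? Here the answer is a 30.8 kcal/mol barrier in electronic energy above the separated molecules at M06-2X/def2-TZVP//B3LYP-D3(BJ)/def2-SVP in the gas phase. As a difference, in electronic energy in the gas phase, the change from B3LYP-D3(BJ)/def2-SVP to M06-2X/def2-TZVP//B3LYP-D3(BJ)/def2-SVP raises the barrier, counted from the separated molecules, by 9.0 kcal/mol.

One level is still open. It assigns the step a 29.0 kcal/mol barrier in electronic energy above the separated molecules at ωB97M-V/def2-TZVP//B3LYP-D3(BJ)/def2-SVP in the gas phase. Measured once again against the level of the geometry, in electronic energy in the gas phase, the change from B3LYP-D3(BJ)/def2-SVP to ωB97M-V/def2-TZVP//B3LYP-D3(BJ)/def2-SVP raises the barrier, counted from the separated molecules, by 7.1 kcal/mol.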